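`CC#CCNc1ccc(S(=O)(=O)[CH2:1][C@@:7]2([C:10](=O)NO)[CH2:3][N:8]([C:5](OCC)=[O:2])[CH2:9][CH2:6][CH2:4]2)cc1`

The atoms and every bond stay the same on both sides of this step, and the stereocentre at C7 keeps its sense; only the fold of the ring changes. We put the molecule on the board: `CC#CCNc1ccc(S(=O)(=O)[CH2:1][C@@:7]2([C:10](=O)NO)[CH2:3][N:8]([C:5](OCC)=[O:2])[CH2:9][CH2:6][CH2:4]2)cc1`. A neural network potential named OrbMol v2 provided the energies and structures. The part that moves is the ring C7-C3-N8-C9-C6-C4, with the nitrogen N8 in it and C3 standing between N8 and the quaternary carbon C7. The motion is a piperidine ring moving out of its chair. The ring atoms C3, C4, C6 and C9 are plain methylenes, and all the substituents hang from C7 and N8.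

Let us look at what rides along. C7 carries C1, a methylene that leads to a sulfonyl group and then to a benzene ring, and the far end of that benzene ring holds an amino nitrogen bearing a butynyl chain. C7 also carries C10, the carbonyl carbon of a hydroxamic acid. N8 carries C5, the carbonyl carbon of an ethyl carbamate, with O2 as its carbonyl oxygen.

The drawing leaves several matters open, and we take the shape first and the energy after. Which substituent on C7 points axial at the start, and which equatorial? C1 on C7 is axial and C10 on C7 is equatorial in the starting chair. What shapes do the ends of the step take? From the chair the ring passes to a twist-boat. How deep is the pucker along the path? In the chair the ring's puckering amplitude is 0.56 Å, at the transition state 0.56 Å, in the twist-boat 0.79 Å. Does N8 stay trigonal or turn pyramidal? The total of the bond angles around N8 moves from about 360° through 360° in the transition state to about 360°. How does the carbamate sit about its bond to the ring at the top of the path? The tilt about N8-C5, counted from flat, is about 0° in the transition state.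

Now we turn to the energies. Gas-phase electronic energy is meant, counted from the first minimum. The ring makes a climb of 9.2 kcal/mol to the saddle point. The path was followed from a single starting conformer. The step ends 3.1 kcal/mol above its start. The ledger then carries 6.1 kcal/mol for the reverse step. The potential imitates ωB97M-V/def2-TZVPD. One question about the starting point remains on the board: does our chair lie below its ring-flipped partner? Whether this chair is the lower of the two was not computed. The opposite chair lies beyond this step and was not calculated.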